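`CC[C@@H:1](C(C)C)[C:2](=O)[N:7]=[N+:3]=[N-:8]`

Small one, worth keeping. C1 carries an ethyl group, an isopropyl group and one hydrogen, and it is a stereocentre. Its fourth neighbour is C2, a carbonyl carbon, and C2 holds the azide chain through N7, with N3 in the middle and N8 at the end. N3 bears the formal plus charge and N8 the formal minus charge. As drawn: `CC[C@@H:1](C(C)C)[C:2](=O)[N:7]=[N+:3]=[N-:8]>>CC[C@@H:1](C(C)C)[N:7]=[C:2]=O.[N:3]#[N:8]`. The step drawn here, read from left to right, is a Curtius rearrangement.

The left side is a single molecule, an acyl azide. The right side has two molecules, an isocyanate and dinitrogen. In the isocyanate, N7 stands between C1 and C2, and the oxygen ends the chain on C2. The C1-N7 bond is new. C1-C2 breaks, and N7-N3 breaks. C2-N7, drawn single on the left, rises to a double bond. N3-N8, drawn double on the left, is the triple bond of dinitrogen, a neutral molecule with no formal charges. C2 has two neighbours on the right, N7 and the oxygen, where it has three on the left. N7 has C1 and C2 as neighbours on the right, where it has C2 and N3 on the left.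

Electronic energies in the gas phase are used throughout; reaction energies are differences between the separate, relaxed molecules of the two sides; the two levels differ in how the energy is computed, not in the structures: the geometries are those of B3LYP-D3(BJ)/def2-SVP. The reaction energy of this step is -45.5 kcal/mol at B3LYP-D3(BJ)/def2-SVP, -50.5 kcal/mol at B3LYP-D3(BJ)/def2-TZVP, a shift of -5.0 kcal/mol. Within the class, over 224 counted steps, the shift has its median at -4.8 kcal/mol; -5.4 kcal/mol to -4.5 kcal/mol holds eight of ten; this step is among those counted and lies inside that span. For a further step in this class, the estimate of the reaction energy at B3LYP-D3(BJ)/def2-TZVP is the value at B3LYP-D3(BJ)/def2-SVP less 4.8 kcal/mol, usually to within 0.6 kcal/mol, that span's farthest reach from its median; that margin is on the change of level alone. For this step the rule yields -45.5 kcal/mol less 4.8 kcal/mol, that is -50.3 kcal/mol, where B3LYP-D3(BJ)/def2-TZVP gives -50.5 kcal/mol, a gap of 0.2 kcal/mol, inside the margin.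

How often such an estimate holds was counted on some computed cases of the class; for further cases it may hold less often.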